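In `C[C:3](=O)[N:4](O)[C:6](O)=[O:8]` the nitrogen N4 carries three groups: an acetyl group, joined through its carbonyl carbon C3; a hydroxyl group; and the carbon C6, which bears a hydroxyl group of its own and a double bond to O8. The drawn product is `C[C:3](=O)[O:8]/[C:6](O)=[N:4]/O`. Sorted by what happens to the bonds, this step stands with steps that start from one molecule, from two public data sets, recomputed at one level, in which likewise a carbon-oxygen bond forms, a carbon-nitrogen bond breaks, a carbon-nitrogen single bond becomes a double bond and a carbon-oxygen double bond becomes a single bond. In the steps of one class the same bonds change and the same ones share an atom; the members have at most 10 non-hydrogen atoms. The reactant is an open chain in which N4 stands between two carbonyl carbons, C3 and C6, and C3 carries a methyl group and a doubly bonded oxygen besides N4. O8 is a terminal carbonyl oxygen, bonded to C6 alone, and the chain C3, N4, C6, O8 places it three bonds from C3. All four of these atoms are neutral as drawn. In the step, C3-O8 forms and N4-C3 breaks. N4-C6 rises to a double bond, and C6-O8 drops to a single bond. At the saddle point C3, N4, C6 and O8 form a ring of four atoms. New in the product is the link through O8, which joins the acetyl group to C6; C6 bears O8, its hydroxyl group and the double bond to N4, and N4 bears its hydroxyl group and C6 as its one carbon neighbour. Both barriers count from the minimum at the reactant end of the path, at B3LYP-D3(BJ)/def2-SVP in the gas phase, with geometries and harmonic frequencies of that level; in this class one molecule passes through the saddle point. The energy that vibrations keep at absolute zero, the zero-point energy, differs between starting point and saddle point: that difference is added to the electronic barrier. With zero-point energy the barrier of this step reads 34.1 kcal/mol, in electronic energy 35.1 kcal/mol: they differ by the correction, -1.0 kcal/mol. -2.5 kcal/mol is the median correction over 111 of the class's steps, and -2.8 kcal/mol to -1.6 kcal/mol holds four in five of them; the step told here lies over that range. With only the electronic barrier of a further step in hand: take off 2.5 kcal/mol, keep 0.9 kcal/mol as margin; at least four of five counted steps lay inside. Here: 35.1 kcal/mol less 2.5 kcal/mol leaves 32.6 kcal/mol, against 34.1 kcal/mol computed: 1.5 kcal/mol apart, outside the margin.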